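`O/C(OCC)=C/c1n[n:9]cc2cncn21.c1cc([CH2:7][Br:3])ccc1F`

Two bonds are on the board today, N9-C7 and C7-Br3, so let us draw the whole step: `O/C(OCC)=C/c1n[n:9]cc2cncn21.c1cc([CH2:7][Br:3])ccc1F>>n1cc2c[n+:9](nc(/C=C(\OCC)O)n2c1)[CH2:7]c1ccc(cc1)F.[Br-:3]`. In the substrate N9 has two ring neighbours and carries no formal charge. In the fluorobenzyl bromide, C7 is a methylene carbon bonded to the fluorinated ring and to Br3. Between the two sides N9-C7 forms and C7-Br3 breaks, which leaves a formal positive charge on N9 and Br3 as bromide. What happens here is a halide displacement at carbon by the ring nitrogen of a pyridine-type ring. One saddle point stands between these two sides, and we have two questions about it. How high is the barrier? And when we say "the barrier", which kind of energy and which zero do we mean?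

Let us fix our terms: the scale is gas-phase electronic energy, from the isolated molecules, unless said otherwise. A neural network potential named OrbMol v2 supplied both geometries and energies. On these terms this step has a barrier of 19.2 kcal/mol, in electronic energy, above the separated molecules. A single starting conformer stands behind the barrier.

Now we leave the bare electronic energy and turn to free energy. The treatment after Grimme gives each vibration an entropy between that of a harmonic oscillator and that of a free rotor, nearer the rotor the softer the vibration, while zero-point energy and enthalpy stay harmonic. The barrier measured from the separate molecules rises by 14.3 kcal/mol when free energy (low modes treated after Grimme, 298 K, 1 atm) replaces electronic energy. The same saddle point now carries a barrier of 33.5 kcal/mol, in free energy, above the separated molecules.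

Next comes the zero of the count. Where do we place it for two partners such as the substrate and the fluorobenzyl bromide? Counting from the complex of the two partners instead of the isolated molecules adds 12.1 kcal/mol to the electronic barrier. On that count we write down a barrier of 31.3 kcal/mol, in electronic energy, above the partners' complex. Beside it on the board goes a barrier of 30.8 kcal/mol, in free energy, above the partners' complex. The potential mimics ωB97M-V in def2-TZVPD.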